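The structures place a diazo group directly beside a ketone carbonyl: `O=[C:5]([CH:9]=[N+:3]=[N-:6])[CH2:4]CCc1ccccc1>>[N:6]#[N:3].O=[C:5]=[CH:9][CH2:4]CCc1ccccc1`. As drawn, from left to right, this step is a Wolff rearrangement.

The reactant is a diazo ketone, a neutral molecule with two formal charges in its diazo group. C5 is the carbonyl carbon: it carries the oxygen and has two carbon neighbours, C9 and C4. C9 is the diazo carbon, which bears one hydrogen and is double-bonded to N3. N3 carries the formal positive charge, and N6, the terminal nitrogen, carries the formal negative charge. C4 is a methylene carbon, the head of a chain of three methylene groups that ends in a phenyl group. The two further methylene groups and the phenyl group carry no labels, and no bond of theirs changes.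

Five bonds change between the labelled atoms: one forms, two break, and two rise in order. The carbon-oxygen bond is double on both sides of the arrow and stands outside these five. No carbon-hydrogen bond changes either: C9 has its one hydrogen and C4 its two on both sides.

C9-N3 breaks, and N3 and N6 make up the dinitrogen molecule on the right side, where N3-N6 rises to a triple bond. C4-C5 breaks and C4-C9 forms, which gives the methylene carbon C4 the neighbour C9 in place of C5. C5-C9 rises to a double bond. One molecule on the left thus stands against two on the right. The organic product is a ketene, in which C5 bears two double bonds, one to the oxygen and one to C9, and no other substituent.

Both barriers count from the reactant at its lowest located minimum, at B3LYP-D3(BJ)/def2-SVP, with geometries and harmonic frequencies of that level, as an ideal gas at 298.15 K and 1 atm; in this class one molecule passes through the saddle point. Added here are the changes in zero-point energy and thermal enthalpy and the entropy term, which is minus the temperature times the change in entropy. In electronic energy 43.6 kcal/mol, in free energy 38.0 kcal/mol: this reaction's correction comes to -5.6 kcal/mol. One molecule keeps its translation and nearly all its rotation: the entropy term alone comes to -2.7 kcal/mol. 104 reactions counted for the class: a median correction of -4.9 kcal/mol, four in five between -5.6 kcal/mol and -3.6 kcal/mol; here it lies at the lower end of that range. For a further reaction of the class: its electronic barrier less 4.9 kcal/mol, margin 1.3 kcal/mol: enough in at least four of five counted reactions. 43.6 kcal/mol less 4.9 kcal/mol leaves 38.7 kcal/mol; computed: 38.0 kcal/mol; the gap, 0.7 kcal/mol, lies inside the margin. With the geometries unchanged, a better level, ωB97M-V/def2-TZVP, gives this step an electronic barrier of 33.2 kcal/mol.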